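Which bonds have to be made, and which have to change, in `Br[C:5]([CH:3]=[CH2:2])=[CH2:1].FC[CH:9]=[O:7]>>FC[C@H:9]1[CH2:2][CH:3]=[C:5](Br)[CH2:1][O:7]1`? C2-C9 forms, joining the methylene end C2 of the diene `[CH2:2]=[CH:3][C:5](=[CH2:1])Br` to the carbonyl carbon C9 of `[O:7]=[CH:9]CF`. C1-O7 forms, joining the other methylene end to the carbonyl oxygen. C9-O7 drops to a single bond. C2-C3 drops to a single bond, C5-C1 drops to a single bond, and C3-C5 rises to a double bond. The bromine stays on C5 and the fluoromethyl group stays on C9. The atoms C9, C2, C3, C5, C1 and O7 make up the ring of six atoms in the drawn product `FC[C@H]1CC=C(Br)CO1`. The step drawn here, read from left to right, is a hetero-Diels-Alder reaction of a diene with a heterodienophile.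

Where does the saddle point of this step come from? The saddle point and the minima on both sides were optimised at B3LYP-D3(BJ)/def2-SVP, in the gas phase. At the saddle point the reacting atoms form a ring of six atoms, and the transition state is endo. Each other level named below is a single point on those geometries.

How high is the barrier at the geometry's own level, and what is the reaction energy? What follows is electronic energy at B3LYP-D3(BJ)/def2-SVP in the gas phase, with each barrier counted from the separated molecules, wherever nothing else is named. For the climb to the saddle point, the calculation gives a barrier of 17.0 kcal/mol in electronic energy above the separated molecules at B3LYP-D3(BJ)/def2-SVP in the gas phase. For the whole step it has a reaction energy of -31.2 kcal/mol in electronic energy between the separate, relaxed molecules of the two sides at B3LYP-D3(BJ)/def2-SVP in the gas phase.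

What does B3LYP-D3(BJ)/6-31G(d) give, with its other basis set? On those geometries it yields a barrier of 16.1 kcal/mol in electronic energy above the separated molecules at B3LYP-D3(BJ)/6-31G(d)//B3LYP-D3(BJ)/def2-SVP in the gas phase. The whole step comes out with a reaction energy of -31.4 kcal/mol in electronic energy between the separate, relaxed molecules of the two sides at B3LYP-D3(BJ)/6-31G(d)//B3LYP-D3(BJ)/def2-SVP in the gas phase. With B3LYP-D3(BJ)/def2-SVP as the reference, B3LYP-D3(BJ)/6-31G(d)//B3LYP-D3(BJ)/def2-SVP moves the barrier, counted from the separated molecules, by no more than 0.9 kcal/mol, in electronic energy in the gas phase: the two values count as about the same.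

What does B3LYP/6-31G(d) give, on that basis set and with the dispersion term left out? Here the climb comes to a barrier of 23.3 kcal/mol in electronic energy above the separated molecules at B3LYP/6-31G(d)//B3LYP-D3(BJ)/def2-SVP in the gas phase. For the whole step there stands a reaction energy of -26.3 kcal/mol in electronic energy between the separate, relaxed molecules of the two sides at B3LYP/6-31G(d)//B3LYP-D3(BJ)/def2-SVP in the gas phase. With B3LYP-D3(BJ)/def2-SVP as the reference, B3LYP/6-31G(d)//B3LYP-D3(BJ)/def2-SVP gives a barrier, counted from the separated molecules, that is 6.3 kcal/mol higher, in electronic energy in the gas phase.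

And what of M06-2X/def2-TZVP, the remaining level? On the same geometries the climb stands at a barrier of 22.9 kcal/mol in electronic energy above the separated molecules at M06-2X/def2-TZVP//B3LYP-D3(BJ)/def2-SVP in the gas phase. The whole step carries a reaction energy of -31.8 kcal/mol in electronic energy between the separate, relaxed molecules of the two sides at M06-2X/def2-TZVP//B3LYP-D3(BJ)/def2-SVP in the gas phase. With B3LYP-D3(BJ)/def2-SVP as the reference, M06-2X/def2-TZVP//B3LYP-D3(BJ)/def2-SVP gives a barrier, counted from the separated molecules, that is 5.9 kcal/mol higher, in electronic energy in the gas phase.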